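How much does it cost to close a five-membered ring across a carbon-oxygen double bond? Here is the step on the board: `CC[C:4]#[N+:8][S-:5].c1csc([CH:1]=[O:2])c1>>CC[C:4]1=[N:8][S:5][C@H:1](c2cccs2)[O:2]1`. The step drawn here, read from left to right, is a 1,3-dipolar cycloaddition of a nitrile sulfide to a carbonyl group. Partner A is `CC[C:4]#[N+:8][S-:5]`, which bears C4, S5 and N8, and partner B is `[O:2]=[CH:1]c1cccs1`, which bears C1 and O2. Read the drawing with me. C4 and S5 are the ends of partner A that take up the new bonds, C1 and O2 the ends of partner B. Two bonds form, C4-O2 and S5-C1. The triple bond C4-N8 ends as a double bond, and O2-C1 drops to a single bond. C4 carries the ethyl group, and C1 carries the thiophene ring and one hydrogen. So what do you ask? How many stages does the path run in, what do the new bonds look like at the saddle point, and which partner sends charge to which?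

On the first of these, the path runs in one stage. Before we go on, you need a definition: by bond order is meant the Wiberg bond order in the IAO basis, by charge the IAO charge, at B3LYP-D3(BJ)/def2-SVP. Now look at the transition state. The optimised structure has lengths of 1.90 Å for C4-O2 and 2.59 Å for S5-C1 at the transition state, against C4-O2 at 1.37 Å at the product end of the path and S5-C1 at 1.88 Å. And how far have they come? The bond order of C4-O2 at the transition state, 0.35, and that of S5-C1, 0.35, are about the same, and the two forming bonds have made 35% of their change in bond order on average at the transition state. Where does that place the saddle point on the path? The saddle point is early. Which partner gives charge to which? Partner A has given up 0.13 e of charge at the transition state, and partner B has taken up 0.13 e of charge at the transition state.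

Now to energies: energies are given in free energy (low modes after Grimme, 1 M) at M06-2X/def2-TZVP//B3LYP-D3(BJ)/def2-SVP in the gas phase and a barrier is counted from the complex of the two partners, unless something else is named. What does it cost to bend each partner into shape? The electronic distortion energy of partner B at B3LYP-D3(BJ)/def2-SVP in the gas phase, 5.5 kcal/mol, is smaller than that of partner A, 20.6 kcal/mol. Next comes an electronic interaction energy of -25.8 kcal/mol between the two distorted partners at the transition state at B3LYP-D3(BJ)/def2-SVP in the gas phase. Back to the opening question: the calculation gives a barrier that comes to 16.0 kcal/mol in free energy (low modes after Grimme, 1 M) above the complex of the two partners at M06-2X/def2-TZVP//B3LYP-D3(BJ)/def2-SVP in the gas phase. And where does the step end? The path closes with a reaction energy of -19.7 kcal/mol in free energy (low modes after Grimme, 1 M) between the minima at the two ends of the path at M06-2X/def2-TZVP//B3LYP-D3(BJ)/def2-SVP in the gas phase.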